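Let us put the step on the board: `O(C[CH:5]=[CH2:3])c1[c:6]c(nc(SCC(O[C@@H]2C[C@](C)([C@@H](O)[C@H](C)[C@]34CC[C@H]([C@@]2([C@@H]4C(=O)CC3)C)C)C=C)=O)n1)NC>>N(C)c1[c:6]2c(OC[CH:5][CH2:3]2)nc(n1)SCC(=O)O[C@H]1[C@@]2([C@H](C)CC[C@@]3([C@H]2C(=O)CC3)[C@@H](C)[C@@H]([C@](C=C)(C1)C)O)C`. We read the groups first. C6 is a pyrimidine ring carbon with no hydrogen, and it carries the unpaired electron. One neighbour of C6 bears a methylamino group, and the other bears the allyloxy group. In that allyl group the oxygen is joined to a methylene, the methylene to C5, and C5 by a double bond to the terminal C3. The large ester ring system hangs on through a sulfur atom at the carbon between the two ring nitrogens. C3-C6 forms, and C3-C5 becomes single, leaving the unpaired electron on C5 in the drawn product.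

In kind, the step is a closure of a six-membered ring by an aryl radical at an allyl group.

The forecaster reasoned that an aryl radical is very reactive and that the step should be strongly exothermic. It expected an early transition state with a long forming bond. The forecaster reasoned that the short tether through oxygen should make the terminal carbon hard to reach. The forecaster expected the ring geometry to make the forming bond slightly tighter than in an unconstrained addition. The forecaster judged the ring nitrogens to help slightly and the distant ester to be a spectator. It reasoned that freezing the allyl rotors should add a free-energy penalty.

Now we look at the transition state. The new bond shows C3-C6 at 2.30 Å at the saddle point. The guess of 2.30 Å for C3-C6 was right to the printed digit. Beside it we set a C3-C6 distance of 1.50 Å at the path's product end. For the alkene bond we place three pictures side by side: a C3-C5 distance of 1.32 Å at the reactant end of the path, a C3-C5 distance of 1.34 Å at the transition state and a C3-C5 distance of 1.48 Å at the path's end.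

How high is the barrier? For energies, the zero is the minimum on the reactant side, with gas-phase free energy (low modes treated after Grimme, 1 atm and 298 K). The neural network potential OrbMol v2 provided energies and geometries. The calculation arrives at a 6.9 kcal/mol barrier. The blind guess of 9.0 kcal/mol for the barrier proved 2.1 kcal/mol too high. Now the overall energy of the step: we write down a -44.1 kcal/mol reaction energy, from one end of the path to the other. The barrier belongs to one starting conformer. The potential imitates ωB97M-V/def2-TZVPD.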